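On the left of `Fc1ccccc1[C:7]#[N+:5][S-:6].COC(=O)[CH:9]=[CH2:8]>>COC(=O)[C@@H:9]1[S:6][N:5]=[C:7](c2ccccc2F)[CH2:8]1`, a phenyl ring sits on C7, and a fluorine sits on the ring carbon next to the one joined to C7.

The step drawn here, read from left to right, is a 1,3-dipolar cycloaddition of a nitrile sulfide to an alkene.

What are the two molecules? One, `Fc1ccccc1[C:7]#[N+:5][S-:6]`, holds an open chain of three heavy atoms: C7 is joined to N5 by a triple bond, and N5 is joined to S6 by a single bond. As drawn, N5 carries a formal positive charge and S6 a formal negative charge, so the molecule is neutral overall. The other, `[CH2:8]=[CH:9]C(=O)OC`, is an alkene. C9 bears a methyl ester group and one hydrogen, and C8 is the methylene end, with two hydrogens.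

Which atoms meet? The two ends of the chain, C7 and S6, each find a carbon of the alkene. C7 meets the methylene end C8, and S6 meets C9, the carbon with the ester group. N5 gains no new partner.

Which bonds change? Two bonds form, C7-C8 and S6-C9. Two others stay in place and change their order: C7-N5 drops to a double bond, and C8-C9 drops to a single bond. No bond as drawn is lost.

What is new in the product, `COC(=O)[C@H:9]1[CH2:8][C:7](c2ccccc2F)=[N:5][S:6]1`? A five-membered ring of C7, C8, C9, S6 and N5 has closed. C7 now bears the aryl ring, C8 and a double bond to N5. C9 bears the ester group, one hydrogen, C8 and S6, and it is drawn with a defined configuration. The formal charges on N5 and S6 are gone.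

Both barriers are electronic energies in the gas phase, counted from the complex of the two partners, on geometries from B3LYP-D3(BJ)/def2-SVP. The two molecules first bind to a complex that lies 11.1 kcal/mol below them at B3LYP-D3(BJ)/def2-SVP; from the separated molecules the saddle point stands at 1.1 kcal/mol: the barriers here count from the complex, where the climb starts. The depth of the complex is no sharp number here: in a double-zeta basis close partners borrow each other's basis functions, and that lowers both the complex and the transition state by a few kcal/mol against the separated molecules.

This step's barrier reads 12.2 kcal/mol at B3LYP-D3(BJ)/def2-SVP and 14.0 kcal/mol at ωB97M-V/def2-TZVP, a move by +1.8 kcal/mol. For that change the class's median is +2.8 kcal/mol over 667 steps computed alike; eight of ten lie between +1.7 kcal/mol and +4.0 kcal/mol; this step lies inside that span. For a next step of this class computed alike: add the class's median to the barrier at B3LYP-D3(BJ)/def2-SVP and allow for 1.2 kcal/mol: in eight of ten or more of these steps the sum lay that near the barrier at ωB97M-V/def2-TZVP. This step's own sum, 15.0 kcal/mol, misses its barrier at ωB97M-V/def2-TZVP by 1.0 kcal/mol: within the allowance; taken as it is, the barrier at B3LYP-D3(BJ)/def2-SVP misses that at ωB97M-V/def2-TZVP by 1.8 kcal/mol; this step is one of the 667 steps counted.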